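`O=C(C(F)(F)F)[C@@H:5]1[CH2:7][C@@H:10]2[CH:3]=[CH:1][C@H:8]1[CH:6]=[CH:11]2>>O=C(C(F)(F)F)[CH:5]=[CH2:7].[cH:10]1[cH:3][cH:1][cH:8][cH:6][cH:11]1`

`CN(C)C(=O)[C@H:5]1[CH2:7][C@@H:10]2[CH:3]=[CH:1][C@H:8]1[CH:6]=[CH:11]2>>CN(C)C(=O)[CH:5]=[CH2:7].[cH:10]1[cH:3][cH:1][cH:8][cH:6][cH:11]1`

Read from left to right, both reactions drawn here are of one class: each is a retro-Diels-Alder loss of an alkene from a bicyclooctadiene to an arene.

Besides their opposite handedness, which does not affect the barriers, the one difference between the two drawings is the group on C5: in the trifluoroacetyl member it is a carbonyl carbon bearing a trifluoromethyl group, and in the dimethylcarbamoyl member a carbonyl carbon bearing a dimethylamino group. Apart from that group, each reactant has the same hydrocarbon frame. C8 and C10 are its bridgeheads, joined by three bridges: one through C5 and C7, one through C1 and C3, and one through C6 and C11. The last two of these bridges each carry a double bond as drawn. The changes in bonding are the same for both members. C10-C7 and C8-C5 break, and no bond forms between atoms that were unbonded. C5-C7 rises to a double bond. The atoms C10, C3, C1, C8, C6 and C11 stay in one ring, which is drawn as benzene on the product side. The varied group therefore sits directly on an atom of a breaking bond, and none of its own atoms stands in a bond drawn as changing. Benzene is a product of both reactions. The other product carries the group on the new alkene: trifluoromethyl vinyl ketone from the trifluoroacetyl member, and the dimethylamide of acrylic acid from the dimethylcarbamoyl member.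

The kind of energy and the medium stay the same throughout: electronic energy, in the gas phase; the zero of both barriers is the reactant at its lowest located minimum; both levels use one set of geometries, optimised at B3LYP-D3(BJ)/def2-SVP; at 1.0 kcal/mol or less a gap counts as too close to call.

At B3LYP-D3(BJ)/def2-SVP one finds a barrier of 18.2 kcal/mol for the trifluoroacetyl member and of 23.0 kcal/mol for the dimethylcarbamoyl member: the two lie 4.8 kcal/mol apart, and the trifluoroacetyl member has the lower barrier.

At ωB97M-V/def2-TZVP the barrier is 26.8 kcal/mol for the trifluoroacetyl member and 30.7 kcal/mol for the dimethylcarbamoyl member; the gap is 3.9 kcal/mol, and the lower barrier is the trifluoroacetyl member's.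

From B3LYP-D3(BJ)/def2-SVP to ωB97M-V/def2-TZVP the trifluoroacetyl member's barrier moves by +8.6 kcal/mol and the dimethylcarbamoyl member's by +7.7 kcal/mol; with its sign, as the dimethylcarbamoyl member's barrier less the trifluoroacetyl member's, the gap reads +4.8 kcal/mol and then +3.9 kcal/mol: a move of 0.9 kcal/mol.

Across 86 counted pairs of 83 reactions in this class, barriers move by 6.7 kcal/mol in the median, gaps by 0.3 kcal/mol, each taken without its sign; in eight of ten pairs the gap moves by 0.9 kcal/mol at most; where the gap is called at B3LYP-D3(BJ)/def2-SVP, in 35 pairs, the order holds at ωB97M-V/def2-TZVP in 34, turns in none and is too close to call in 1; the count takes in this pair too.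

As for a further pair of this class, the gap at B3LYP-D3(BJ)/def2-SVP stands for the gap at ωB97M-V/def2-TZVP, give or take 0.9 kcal/mol in eight cases of ten; a single barrier is another matter: its median move, 6.7 kcal/mol, is at least twice the gap's, 0.3 kcal/mol; the 0.9 kcal/mol comes from the spread of the gaps' moves and says nothing of the error of either level.

The gap of this pair moves by 0.9 kcal/mol, which lies within the 0.9 kcal/mol that covers eight cases of ten; the pair's order holds: the trifluoroacetyl member has the lower barrier at B3LYP-D3(BJ)/def2-SVP and at ωB97M-V/def2-TZVP.

How often such an estimate holds was counted on some computed cases of the class; for further cases it may hold less often.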